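`C/[C:6](N)=[N:3]/[CH:7]=[CH2:2]`

Four atoms carry every change in this step: C6, N3, C7 and C2, and at the saddle point they form a ring of four. The open chain is `C/[C:6](N)=[N:3]/[CH:7]=[CH2:2]`, in which C6 bears a methyl group and an amino group and is drawn with a double bond to N3. N3 is joined by a single bond to C7, and C7 ends the chain with a double bond to the methylene carbon C2.

What must happen for the chain to become `C[C:6]1(N)[N:3]=[CH:7][CH2:2]1`? The bond C6-C2 forms, joining the two ends of the chain. C7-C2 drops to a single bond, C7-N3 rises to a double bond, and C6-N3 drops to a single bond. The methyl and amino groups stay on C6 throughout.

On which structures do the energies stand? The saddle point and the minima on either side of it were optimised at B3LYP-D3(BJ)/def2-SVP in the gas phase. Every other level named below is a single point on those structures.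

How are the energies counted? The convention comes before any number: barriers are counted from the minimum at the reactant end of the path; unless something else is named they are given in electronic energy, in the gas phase, at B3LYP-D3(BJ)/def2-SVP.

How high is the climb where the geometries were found? For the ring closure the calculation finds a barrier in electronic energy above the minimum at the reactant end of the path at B3LYP-D3(BJ)/def2-SVP in the gas phase that comes to 50.4 kcal/mol.

What do the other levels make of the same saddle point? The closest relative by name comes next, and it returns a barrier in electronic energy above the minimum at the reactant end of the path at B3LYP/def2-SVP//B3LYP-D3(BJ)/def2-SVP in the gas phase that comes to 51.1 kcal/mol. The next level in the row yields a barrier in electronic energy above the minimum at the reactant end of the path at M06-2X/def2-TZVP//B3LYP-D3(BJ)/def2-SVP in the gas phase that comes to 52.1 kcal/mol. The remaining level assigns the step a barrier in electronic energy above the minimum at the reactant end of the path at ωB97M-V/def2-TZVP//B3LYP-D3(BJ)/def2-SVP in the gas phase that comes to 50.1 kcal/mol.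

Where does the four-membered product lie against the open chain? At the geometry's own level the step has a reaction energy of 21.5 kcal/mol in electronic energy between the minima at the two ends of the path at B3LYP-D3(BJ)/def2-SVP in the gas phase. The single points follow in the order used above, beginning with a reaction energy of 22.0 kcal/mol in electronic energy between the minima at the two ends of the path at B3LYP/def2-SVP//B3LYP-D3(BJ)/def2-SVP in the gas phase. Then comes a reaction energy of 18.1 kcal/mol in electronic energy between the minima at the two ends of the path at M06-2X/def2-TZVP//B3LYP-D3(BJ)/def2-SVP in the gas phase. The row closes with a reaction energy of 16.0 kcal/mol in electronic energy between the minima at the two ends of the path at ωB97M-V/def2-TZVP//B3LYP-D3(BJ)/def2-SVP in the gas phase.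

How much does the barrier move when the level changes? Each shift is taken against the level of the geometries, again in the same order. To begin, going from B3LYP-D3(BJ)/def2-SVP to B3LYP/def2-SVP//B3LYP-D3(BJ)/def2-SVP, in electronic energy in the gas phase, moves the barrier, counted from the minimum at the reactant end of the path, by 0.7 kcal/mol, which counts as about the same. Next, going from B3LYP-D3(BJ)/def2-SVP to M06-2X/def2-TZVP//B3LYP-D3(BJ)/def2-SVP, in electronic energy in the gas phase, raises the barrier, counted from the minimum at the reactant end of the path, by 1.6 kcal/mol. Finally, going from B3LYP-D3(BJ)/def2-SVP to ωB97M-V/def2-TZVP//B3LYP-D3(BJ)/def2-SVP, in electronic energy in the gas phase, moves the barrier, counted from the minimum at the reactant end of the path, by 0.3 kcal/mol, which counts as about the same.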